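A: Start from the reactant, `C[C:8](C)=[N:7][CH2:5]C`. C8 carries two methyl groups and is drawn with a double bond to N7. N7 has no hydrogen and is joined on its other side to C5. C5 carries one methyl group and H5, the hydrogen that moves.

B: And the product?

A: `C[C:8](C)=[NH+:7][CH-:5]C`. The former H5 now stands on N7, which is drawn with a positive formal charge, and C5 is drawn with a negative one. The methyl groups stay where they were.

B: Then the list of drawn changes is short. N7-H5 forms and C5-H5 breaks. C5 and N7 are direct neighbours, so H5 goes from one atom to the atom next to it.

A: Yes. At the transition state C5, N7 and H5 make up a ring of three atoms, and C8 stands outside that ring.

B: Let me set the questions, then. How high is the barrier for a hydrogen shift between neighbouring atoms? Where on the path does the transition state lie? And do the bonds change in one go or in separate stages?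

A: Two conventions must come in ahead of any number. The bond measure: bond orders are Wiberg bond orders in the IAO basis. The energies: barriers are counted from the minimum at the reactant end of the path; unless something else is named they are given in electronic energy, in the gas phase, at B3LYP-D3(BJ)/def2-SVP.

B: Agreed. Take the last question now.

A: In the calculation, along the path the bonds change in one stage.

B: Then pick a point in the middle of that stretch and look at H5 between its two partners. How long is each of its bonds, and what does the molecule cost there?

A: 49% into the stretch of the path in which the bonds change, the electronic energy at B3LYP-D3(BJ)/def2-SVP in the gas phase stands at 65.5 kcal/mol above the minimum at the reactant end of the path; N7-H5 is 1.24 Å long (bond order 0.38), C5-H5 is 1.36 Å long (0.50).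

B: Is that the top of the profile? Where does the transition state come?

A: The computed path says that the transition state comes at 62% of the stretch of the path in which the bonds change. And judged by how far the bond changes have come, the transition state is late.

B: So how high is the top itself?

A: The path's own level yields a barrier of 68.6 kcal/mol in electronic energy above the minimum at the reactant end of the path at B3LYP-D3(BJ)/def2-SVP in the gas phase. A single-point energy on the same geometry yields a barrier of 74.4 kcal/mol in electronic energy above the minimum at the reactant end of the path at ωB97M-V/def2-TZVP//B3LYP-D3(BJ)/def2-SVP in the gas phase.

B: One look past the saddle point, then. The thing to watch is again H5, its distance to N7 and to C5, and the energy on the product side of the top.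

A: 76% into the stretch of the path in which the bonds change, the electronic energy at B3LYP-D3(BJ)/def2-SVP in the gas phase stands at 66.1 kcal/mol above the minimum at the reactant end of the path; N7-H5 is 1.10 Å long (bond order 0.69), C5-H5 is 1.55 Å long (0.18).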